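`COc1cc[c:1]([C:7](=[O:2])[NH:5][c:6]2cc(-c3cc(-c4cccnc4)cs3)cn[cH:4]2)cc1`

Beside the amide sit an anisoyl ring on the carbonyl carbon C7 and, on N5, the hydrogen H5 and a pyridine ring joined through C6. That pyridine ring carries a thiophene ring, which bears a second pyridine ring at its far end. Here is the molecule: `COc1cc[c:1]([C:7](=[O:2])[NH:5][c:6]2cc(-c3cc(-c4cccnc4)cs3)cn[cH:4]2)cc1`. The moving part is C7-N5. The motion is a turn around the carbon-nitrogen bond in an N-aryl amide. The carbonyl is C7-O2, and C1 ties the anisoyl ring to C7. Behind both energies and geometries stands a neural network potential, OrbMol v2.

The forecaster read the start as the less favoured arrangement, with H5 on the side of O2 and the two aromatic rings pressed against each other, each forced out of plane. The end put C6 beside O2 and H5 beside the anisoyl ring, the normal trans-type secondary amide, free of that crowding, with the pyridine ring able to lie almost in plane and a weak contact between O2 and the ring hydrogen near C6; the forecaster therefore judged the step to run downhill. The barrier, in that thinking, came from breaking the donation of the nitrogen lone pair into the carbonyl. The aryl group on N5 competed for that pair, the electron-poor pyridine sharpened the competition, and the methoxy-bearing ring fed the carbonyl from its own side, and all three cheapened the rotation compared with a simple alkyl amide. Counted from the strained start, the climb looked shorter still than from the stable form. At the saddle point the forecaster pictured N5 puckering and C7-N5 losing its partial double character, ending near an ordinary single bond from a carbonyl carbon to nitrogen.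

Now the calculation. The potential approximates ωB97M-V/def2-TZVPD. The side of O2 is held by H5 in the starting form and by C6 in the final form. Gas-phase electronic energy is meant, counted from the starting form. The rotation meets an 11.0 kcal/mol barrier. The path was traced from one starting conformer. On the barrier the forecaster named 12.5 kcal/mol, which is 1.5 kcal/mol too high. The step ends 2.0 kcal/mol below its start. The path also holds a barrier of 13.0 kcal/mol for the way back. For the end minus the start the guess stood at -3.5 kcal/mol, 1.5 kcal/mol too low.

Turn next to the axis itself. In the starting form C7-N5 is 1.38 Å, at the top of the barrier 1.45 Å, in the final form 1.37 Å. The guess for the axis at the transition state, 1.43 Å, proved 0.02 Å too short. The sum of the three bond angles at N5 reads about 340° at the top of the barrier, against 358° in the starting form and 359° in the final form. The torsion angle O2-C7-N5-H5 reads 70° at the top of the barrier, against about 5° in the starting form and about 170° in the final form. In the starting form the dihedral angle O2-C7-N5-C6 is about -155°, at the top of the barrier -60°, in the final form about 0°. At the top of the barrier both groups on N5 lean toward O2, one on each face of the carbonyl plane. At the top of the barrier C7-O2 measures 1.20 Å; it is 1.21 Å in the starting form and 1.22 Å in the final form. The tilt about N5-C6, counted from flat, moves from about 30° through about 30° at the top of the barrier to about 10°. A turn about C1-C7 comes with the motion, and the group joined through N5-C6 turns as well. Only one of the two ways over the top was computed.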